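`[CH3:3][OH:8].COC[C:1](c1ccc(C(F)(F)F)cc1)=[O:2]`

What is the barrier of this step, when one saddle point can carry several numbers?

Let us begin with the drawing. C1 is the carbonyl carbon of the ketone, double-bonded to O2, and it carries a methoxymethyl group and a phenyl ring with a trifluoromethyl group opposite the point of attachment. The other partner is methanol: C3 carries O8 and three hydrogens, H3 among them, and O8 carries H8. The whole step reads `[CH3:3][OH:8].COC[C:1](c1ccc(C(F)(F)F)cc1)=[O:2]>>[CH2:3]=[O:8].COC[C@@H:1](c1ccc(C(F)(F)F)cc1)[OH:2]`. As drawn, from left to right, this step is an uncatalysed transfer of two hydrogens from an alcohol to a carbonyl group. Two bonds form, H3-C1 and H8-O2, and two break, H3-C3 and O8-H8. C3-O8 rises to a double bond and C1-O2 drops to a single bond.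

From the structures alone, the forecaster reasoned that oxidising methanol would cost more than reducing the aryl ketone would recover. It thought the carbonyl of formaldehyde would be weaker than that of a conjugated ketone. The forecaster expected the electron-poor ring to trim that penalty. It concluded that the step would be uphill. For the barrier, the forecaster pictured a neutral cyclic shift of both hydrogens with no acid, base or metal to help. It reasoned that this shift would demand charge separation and partial breaking of a carbon-hydrogen bond at what it mistook for an unactivated carbon, though C3 is activated by the attached oxygen. It expected the electron-withdrawing groups to lower the barrier and the uphill balance to raise it.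

Now the number itself. What follows is electronic energy at ωB97M-V/def2-TZVP on geometries from B3LYP-D3(BJ)/def2-SVP in the gas phase wherever nothing else is named, with each barrier counted from the separated molecules. The step has to clear a barrier of 32.2 kcal/mol in electronic energy above the separated molecules at ωB97M-V/def2-TZVP//B3LYP-D3(BJ)/def2-SVP in the gas phase. The blind forecast of 40.0 kcal/mol for the barrier in electronic energy above the separated molecules at ωB97M-V/def2-TZVP//B3LYP-D3(BJ)/def2-SVP in the gas phase was 7.8 kcal/mol too high.

That count is one starting point. The two partners can also sit together as a complex at the reactant end of the path. From that complex, the climb comes out as a barrier of 39.0 kcal/mol in electronic energy above the complex of the two partners at ωB97M-V/def2-TZVP//B3LYP-D3(BJ)/def2-SVP in the gas phase. The distance between the two starting points has a number of its own. Counted from the complex of the two partners the barrier in electronic energy at B3LYP-D3(BJ)/def2-SVP in the gas phase is 11.5 kcal/mol higher than counted from the separated molecules. One caution: in a basis of this size each partner borrows the other's basis functions once the two are close, which lowers the complex and the transition state by a few kcal/mol against the separated molecules (basis-set superposition).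

Next, keep the geometries and change the method. The barrier in electronic energy above the separated molecules in the gas phase, always with the saddle point and the minima on both sides as optimised at B3LYP-D3(BJ)/def2-SVP, comes to 23.6 kcal/mol at B3LYP-D3(BJ)/def2-SVP, 28.6 kcal/mol at B3LYP-D3(BJ)/def2-TZVP, 31.2 kcal/mol at M06-2X/6-311+G(d,p), 30.8 kcal/mol at M06-2X/def2-TZVP and 32.2 kcal/mol at ωB97M-V/def2-TZVP. Each entry can also be read as a shift from the level of the geometries. For the first change of method, in electronic energy in the gas phase, the change from B3LYP-D3(BJ)/def2-SVP to B3LYP-D3(BJ)/def2-TZVP//B3LYP-D3(BJ)/def2-SVP raises the barrier, counted from the separated molecules, by 5.0 kcal/mol. Next, in electronic energy in the gas phase, the change from B3LYP-D3(BJ)/def2-SVP to M06-2X/6-311+G(d,p)//B3LYP-D3(BJ)/def2-SVP raises the barrier, counted from the separated molecules, by 7.6 kcal/mol. Then, in electronic energy in the gas phase, the change from B3LYP-D3(BJ)/def2-SVP to M06-2X/def2-TZVP//B3LYP-D3(BJ)/def2-SVP raises the barrier, counted from the separated molecules, by 7.1 kcal/mol.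

The surrounding medium comes last. Going from the gas phase to a conductor-like polarizable continuum model of acetonitrile at B3LYP-D3(BJ)/def2-SVP, in electronic energy, raises the barrier, counted from the separated molecules, by 1.9 kcal/mol. Next, going from the gas phase to the SMD (solvation model based on density) continuum model of acetonitrile at B3LYP-D3(BJ)/def2-SVP, in electronic energy, raises the barrier, counted from the separated molecules, by 1.2 kcal/mol. Then, going from the gas phase to a conductor-like polarizable continuum model of toluene at B3LYP-D3(BJ)/def2-SVP, in electronic energy, raises the barrier, counted from the separated molecules, by 1.2 kcal/mol.

Finally, the step leads to formaldehyde and the secondary alcohol. The calculation finds a reaction energy in electronic energy between the separate, relaxed molecules of the two sides at ωB97M-V/def2-TZVP//B3LYP-D3(BJ)/def2-SVP in the gas phase that comes to 5.9 kcal/mol. The blind forecast of 8.0 kcal/mol for the reaction energy in electronic energy between the separate, relaxed molecules of the two sides at ωB97M-V/def2-TZVP//B3LYP-D3(BJ)/def2-SVP in the gas phase was 2.1 kcal/mol too high. The path has a reaction energy in electronic energy between the minima at the two ends of the path at ωB97M-V/def2-TZVP//B3LYP-D3(BJ)/def2-SVP in the gas phase that comes to 6.1 kcal/mol. Its optimised ends also have a reaction energy in electronic energy between the minima at the two ends of the path at B3LYP-D3(BJ)/def2-SVP in the gas phase that comes to 8.9 kcal/mol.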